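`o1[cH:1][cH:6][cH:8][cH:5]1.c1ccc(/[CH:4]=[N:7]/c2ncco2)cc1`

Six atoms make the ring in which the bonds change: C1, C6, C8 and C5 of the furan `o1[cH:1][cH:6][cH:8][cH:5]1`, and C4 and N7 of the imine `c1ccc(/[CH:4]=[N:7]/c2ncco2)cc1`. I write the whole step down: `o1[cH:1][cH:6][cH:8][cH:5]1.c1ccc(/[CH:4]=[N:7]/c2ncco2)cc1>>c1ccc([C@@H:4]2[C@@H:1]3O[C@@H:5]([CH:8]=[CH:6]3)[N:7]2c2ncco2)cc1`. Now I read it atom by atom. C1 and C5 are the two carbons next to the ring oxygen. C6 and C8 are the inner carbons of the diene. C4 carries the phenyl group. N7 carries the oxazole ring. Two bonds form, C1-C4 and C5-N7. C4-N7 drops to a single bond. C1-C6 and C8-C5 each drop to a single bond, and C6-C8 rises to a double bond. The ring oxygen stays bonded to C1 and C5, so it ends up as a bridge between them. That is my bookkeeping, and I fix it before going on.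

Now the fork. Both paths start from the same two molecules and make the same two bonds. They go by two names. The exo path leads to `[CH:8]1=[CH:6][C@H:1]2O[C@@H:5]1[N:7](c1ncco1)[C@@H:4]2c1ccccc1`, and the endo path leads to `[CH:8]1=[CH:6][C@H:1]2O[C@@H:5]1[N:7](c1ncco1)[C@H:4]2c1ccccc1`. The two drawings differ in the configuration at C4. So three questions are open. How far has each new bond come at each transition state? What barrier does each path have? Does anything at the transition state go with the barrier?

I start with exo. The optimised saddle point has 1.77 Å for C1-C4 and 2.22 Å for C5-N7 at the exo transition state. Distances alone are one view, so I add bond orders, and bond orders are Wiberg bond orders in the IAO basis, at B3LYP-D3(BJ)/def2-SVP. C1-C4 stands at 72% of its change in bond order at the exo transition state, and C5-N7 stands at 35% of its change in bond order.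

Now I turn to endo. Its saddle point has 1.88 Å for C1-C4 and 2.15 Å for C5-N7 at the endo transition state. In bond order, C1-C4 stands at 64% of its change in bond order, and C5-N7 stands at 37% of its change in bond order. As for the place on each path, the transition state is central in both paths.

Now the energies. The level is ωB97M-V/def2-TZVP//B3LYP-D3(BJ)/def2-SVP in the gas phase, the energies are given in electronic energy and a barrier is counted from the separated molecules, unless something else is named. With both saddle points in hand, going from the exo path to the endo path raises the barrier in electronic energy above the separated molecules at ωB97M-V/def2-TZVP//B3LYP-D3(BJ)/def2-SVP in the gas phase by 4.1 kcal/mol, from 20.8 kcal/mol to 24.9 kcal/mol. That settles the verdict: the exo path is favoured over the endo path, of the paths computed.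

What about the two products? In the calculation, the reaction energy in electronic energy between the separate, relaxed molecules of the two sides at ωB97M-V/def2-TZVP//B3LYP-D3(BJ)/def2-SVP in the gas phase on the exo path, -3.6 kcal/mol, and that on the endo path, -3.1 kcal/mol, are about the same.

Next, the transition states, one bond at a time. I take C1-C4. C1-C4 at the exo transition state, 1.77 Å, is shorter than that bond at the endo transition state, 1.88 Å. In bond order, the share of its change in bond order that C1-C4 has made at the exo transition state, 72%, is larger than that at the endo transition state, 64%.

I move on to C5-N7. C5-N7 at the endo transition state, 2.15 Å, is shorter than that bond at the exo transition state, 2.22 Å. In bond order, the share of its change in bond order that C5-N7 has made at the exo transition state, 35%, and that at the endo transition state, 37%, are about the same.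

Which new bond has come further within each path? At the exo transition state, C1-C4 is further along than C5-N7, and C1-C4 is further along than C5-N7 at the endo transition state.

A second pair of barriers stands beside the first: the barrier in electronic energy above the separated molecules at B3LYP-D3(BJ)/def2-SVP in the gas phase on the endo path, 24.5 kcal/mol, is higher than that on the exo path, 20.5 kcal/mol.

One question is left. Does the C1-C4 distance at the transition state go along with the barrier?

In this pair the lower barrier in electronic energy above the separated molecules at ωB97M-V/def2-TZVP//B3LYP-D3(BJ)/def2-SVP in the gas phase goes with the shorter C1-C4 distance at the transition state.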